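What sits on the reacting atoms? The reactant `[H]/N=[C:4]1\OC[C@@H:8]1[NH2:6]` is a four-membered ring holding one oxygen. C4 is a ring carbon that bears an exocyclic imino group and is bonded to the ring oxygen. Its ring neighbour C8 carries the amino group, whose nitrogen is N6 and one of whose hydrogens is H6.

Which bonds have to change? In the product `[H]/N=[CH:4]\OC/[CH:8]=[N:6]\[H]` the ring is open. C8-C4 breaks, N6-H6 breaks, and C4-H6 forms. N6-C8 rises to a double bond. The atoms H6, N6, C8 and C4 make up a ring of four at the transition state.

What would one expect from the drawing alone? The forecaster pictured the lone pair on N6 pushing toward C8 while H6 would depart from N6 as a proton. The forecaster reasoned that a hydrogen shift through a tight four-centre arrangement should be costly. It reasoned that ring opening and the new pi bond would help, and that the substituents on C4 should make that carbon a good acceptor for H6. The forecaster concluded that the barrier should lie above that of six-centre hydrogen transfers and below that of an unassisted four-centre shift. The forecaster expected H6 to be well detached from N6 and somewhat further from C4. The forecaster argued that N6-H6 would be the further advanced, since its stretch should exceed what C4-H6 would have formed.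

The data set of Grambow, Pattanaik and Green reports no path followed down from this saddle point; it checked that the motion of the imaginary mode fits the bonds that change. The saddle point and the energies at ωB97X-D3/def2-TZVP are the set's: enthalpies in the gas phase, each side as the set optimised it. Ours, at B3LYP-D3(BJ)/def2-SVP on the set's geometries, are the bond orders (Wiberg, IAO basis), the IAO charges and any energy named at that level.

How long are the changing bonds at the saddle point? The calculation gives C4-H6 at 1.61 Å and N6-H6 at 1.40 Å and C8-C4 at 2.00 Å at the transition state. For reference, the calculation gives an N6-H6 distance of 1.01 Å in the reactant and a C8-C4 distance of 1.52 Å. On the forming bond: the blind forecast of 1.40 Å for C4-H6 at the transition state is 0.21 Å shorter than the calculated value. On the bond from nitrogen to hydrogen: the forecast of 1.35 Å for N6-H6 is 0.05 Å shorter than the calculated value and counts as a hit.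

How far has each bond come? By the bond orders, C4-H6 has made 18% of its change in bond order, and N6-H6 has made 73% of its change in bond order. For the ring bond, C8-C4 has made 68% of its change in bond order. On the two bonds to H6: the blind forecast that N6-H6 would be further along than C4-H6 at the transition state holds: N6-H6 is further along than C4-H6 at the transition state. On the ring bond and the forming bond: at the transition state, C8-C4 is further along than C4-H6. Overall, on average the three forming and breaking bonds stand at 53% of their change in bond order at the transition state, and the saddle point is central.

What does H6 carry there? The charges give H6 with a charge of 0.35 e at the transition state, beside H6 with a charge of 0.25 e in the reactant.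

How high is the barrier? The calculation gives a 96.3 kcal/mol barrier above the reactant. On that height: the blind forecast of 38.0 kcal/mol for the barrier lies 58.3 kcal/mol under the calculated value.

How do the two sides compare? The calculation gives a reaction energy of 6.8 kcal/mol. For the way back it gives a reverse barrier of 89.6 kcal/mol above the product.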